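`C[c:6]1[n:8][n:11][cH:5][n:4][n:9]1.C[C:1]#[C:3]Br>>C[C@@:6]12[N:8]=[N:11][C@@H:5]([N:4]=[N:9]1)[C:3](Br)=[C:1]2C`

`C[c:6]1[n:8][n:11][cH:5][n:4][n:9]1.CC[C:3]#[C:1]C>>CC[C:3]1=[C:1](C)[C@@:6]2(C)[N:8]=[N:11][C@@H:5]1[N:4]=[N:9]2`

Each of the two reactions drawn here, read from left to right, is a Diels-Alder reaction of an azine with an alkyne.

The single change: the group on C3 of the alkyne is bromine in the bromo member and an ethyl group in the ethyl member. Everything else in the drawings is common to both. The azine is a tetrazine, a six-membered ring running C6, N8, N11, C5, N4, N9, with a methyl group on C6 and a hydrogen on C5. C6 and C5 stand opposite each other in that ring. The alkyne's triple bond joins C1 and C3, and C1 carries a methyl group in both members. Two bonds form, C6-C1 and C5-C3, and the drawing has none breaking. Note for later: C3 is itself a reacting atom, the one that gains the new bond to C5, so the changed group stands directly on an atom that gains a bond. In the ring, C6-N8, C6-N9, N4-C5 and N11-C5 each drop to a single bond, while N8-N11 and N9-N4 each rise to a double bond. C1-C3 drops to a double bond. Each product is a bicycle with C5 and C6 as bridgeheads, linked by three two-atom bridges: N8=N11, N4=N9 and C1=C3. All four nitrogens stay in it, and bromine or ethyl stays on C3.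

No lower barrier is named where the two lie within 1.0 kcal/mol; each structure is the one optimised at B3LYP-D3(BJ)/def2-SVP, whatever the level of its energy; the barriers are given in electronic energy, in the gas phase; both members' barriers are counted from the separated molecules.

At M06-2X/def2-TZVP one finds a barrier of 21.6 kcal/mol for the bromo member and of 19.0 kcal/mol for the ethyl member; between the two lies a gap of 2.6 kcal/mol, the ethyl member being the lower.

The barriers at ωB97M-V/def2-TZVP are 20.9 kcal/mol for the bromo member and 18.8 kcal/mol for the ethyl member; the ethyl member's is the lower by 2.1 kcal/mol.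

The change from M06-2X/def2-TZVP to ωB97M-V/def2-TZVP moves the bromo member's barrier by -0.7 kcal/mol and the ethyl member's by -0.2 kcal/mol; the gap, the ethyl member's barrier less the bromo member's, goes from -2.6 kcal/mol to -2.1 kcal/mol: a move of 0.5 kcal/mol.

For the 150 pairs counted in this class, which 119 reactions make up, barriers move by 0.3 kcal/mol in the median, gaps by 0.4 kcal/mol, each taken without its sign; in eight of ten pairs the gap moves by 0.7 kcal/mol at most; the order that is called at M06-2X/def2-TZVP, in 62 pairs, stands at ωB97M-V/def2-TZVP in 49, is turned round in none and is too close to call in 13; the class's count takes in this pair too.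

Turning to a further pair of the class, the gap at ωB97M-V/def2-TZVP is estimated as the gap at M06-2X/def2-TZVP, plus or minus 0.7 kcal/mol in eight cases of ten; a barrier by itself moves by 0.3 kcal/mol in the median, no further than a gap (0.4 kcal/mol); the 0.7 kcal/mol comes from the spread of the gaps' moves and says nothing of the error of either level.

With 0.5 kcal/mol, the move of this pair's gap lies within the allowance of 0.7 kcal/mol; the ethyl member has the lower barrier at M06-2X/def2-TZVP and at ωB97M-V/def2-TZVP alike: the order holds.

How often such an estimate holds was counted on some computed cases of the class; for further cases it may hold less often.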